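Groups on the reacting atoms first, straight off the drawing: `COC(=O)[N-:5][N+:4](C)=[CH2:9].O=C[CH:1]=[CH2:6]>>COC(=O)[N:5]1[N:4](C)[CH2:9][CH2:6][C@@H:1]1C=O`. On the one side stands `COC(=O)[N-:5][N+:4](C)=[CH2:9]`. N5 carries a methoxycarbonyl group and a formal negative charge. Its neighbour N4 carries a methyl group and a formal positive charge, and N4 is double-bonded to C9. C9 is a bare methylene end, with two hydrogens and no substituent. On the other side stands `O=C[CH:1]=[CH2:6]`. C1 carries a formyl group and one hydrogen and is double-bonded to C6, and C6 is again a bare methylene end. So three of the atoms to watch bear a group (N5, N4 and C1), and the two carbons C9 and C6 bear hydrogens alone.

The step drawn here, read from left to right, is a 1,3-dipolar cycloaddition of an azomethine imine to an alkene.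

Now the account of the bonds. The azomethine imine brings the three-atom chain N5, N4, C9, and the alkene brings the two atoms C1 and C6. Two bonds form. C9-C6 is a new carbon-carbon bond that joins the two methylene ends. N5-C1 is a new nitrogen-carbon bond that joins the nitrogen bearing the methoxycarbonyl group to the carbon bearing the formyl group. In the same step C9-N4 drops to a single bond and C6-C1 drops to a single bond. The nitrogen-nitrogen bond is drawn single on both sides.

The product is `COC(=O)[N:5]1[N:4](C)[CH2:9][CH2:6][C@@H:1]1C=O`, and it holds a five-membered ring. Going round that ring from N5, the atoms run N4, C9, C6, C1 and back to N5. Both nitrogens of the ring carry no formal charge as drawn, so the plus and the minus of the azomethine imine are gone. N5 keeps its methoxycarbonyl group and N4 keeps its methyl group. C9 and C6 are now ring methylene carbons. C1 holds the formyl group, one hydrogen, N5 and C6, four different neighbours, so it is a stereocentre in the product as drawn. The transition state of this step has the shape exo, with the formyl group turned s-cis to the reacting double bond beside it.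

A bond's progress is the share made of its change in Wiberg bond order from end to end of the path; the energies, electronic, in the gas phase, at B3LYP-D3(BJ)/def2-SVP, count from the complex of the two partners. This step's barrier is 4.9 kcal/mol and its reaction energy -37.2 kcal/mol. The saddle point has C9-C6 at 2.18 Å (bond order 0.37) and N5-C1 at 2.38 Å (bond order 0.20). The 120 steps of its class, computed alike, have a median of 31% for how far the two forming bonds have come at the saddle point, and eight of ten lie between 27% and 34%; here it is 27% on the mean: this step lies at the lower edge of that span, within a point of its end. Of these steps the half with a reaction energy of -37.5 kcal/mol or under has its saddle points at a median of 31%, the other half at 32%: within a point of each other: in this class the two halves do not part; this step is of the less downhill half. Three classes computed alike, in the order of their median reaction energies, each with that median and with the median of how far the bonds have come at its saddle points: this step's own class, 120 steps: -37.5 kcal/mol, 31%; 174 steps of the kind a 6 pi electrocyclic ring closure: -22.7 kcal/mol, 40%; 143 steps of the kind a [2+2] cycloreversion of a beta-lactone to a ketene and a carbonyl compound: +25.4 kcal/mol, 62%. Eight of ten or more of the steps of this step's class keep within 4 points of its median; allow for as much on a next step of the class.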